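Bonds to make in `O=c1o[cH:3][cH:7][cH:6][cH:9]1.CC[C:1](C(=O)OC)=[CH2:5]>>CC[C@@:1]1(C(=O)OC)[C@H:3]2OC(=O)[C@H:9]([CH:6]=[CH:7]2)[CH2:5]1`: C9-C5 and C3-C1, two new carbon-carbon single bonds.

As drawn, from left to right, this step is a Diels-Alder reaction of a 2-pyrone with an alkene.

The pyrone `O=c1o[cH:3][cH:7][cH:6][cH:9]1` is a six-membered ring of five carbons and one oxygen. Going round it: the ring oxygen, C3, C7, C6, C9, the carbonyl carbon, and back to the oxygen. Each of C3, C7, C6 and C9 carries one hydrogen. Drawn with localised bonds, the double bonds lie between C3 and C7 and between C6 and C9. C3 is the reacting end attached to the ring oxygen, and C9 is the reacting end attached to the carbonyl carbon.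

The alkene `CC[C:1](C(=O)OC)=[CH2:5]` has its double bond at C5-C1. C5 is a methylene end with two hydrogens. C1 has no hydrogen and bears an ethyl group and a methyl ester group.

C5 pairs with C9, and C1 pairs with C3. C7-C3 and C9-C6 each drop to a single bond, C5-C1 drops to a single bond, and C6-C7 rises to a double bond.

New in the product `CC[C@@:1]1(C(=O)OC)[C@H:3]2OC(=O)[C@H:9]([CH:6]=[CH:7]2)[CH2:5]1` is a six-membered carbon ring through C3, C7, C6, C9, C5 and C1, with the ring oxygen and carbonyl carbon now a two-atom bridge between C3 and C9. C1 is now a quaternary carbon, bearing the ethyl and ester groups plus C5 and C3.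

Barriers from the separated molecules, in electronic energy, in the gas phase, on geometries optimised at B3LYP-D3(BJ)/def2-SVP.

From M06-2X/def2-TZVP to ωB97M-V/def2-TZVP this step's barrier goes from 16.9 kcal/mol to 16.8 kcal/mol: by -0.1 kcal/mol.

The 180 steps of its class computed alike show +0.1 kcal/mol in the median for that change, eight of ten between -0.3 kcal/mol and +0.4 kcal/mol: this step lies inside that span.

A small median move, +0.1 kcal/mol: the allowance is what to mind; what carries over to a next step computed alike is the barrier at M06-2X/def2-TZVP plus the class's median, with an allowance of 0.4 kcal/mol, as an estimate of the barrier at ωB97M-V/def2-TZVP: it held in eight of ten or more of these steps.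

Taken as it is, this step's barrier at M06-2X/def2-TZVP misses the one at ωB97M-V/def2-TZVP by 0.1 kcal/mol; once the median is added the distance is 0.2 kcal/mol (the sum: 17.0 kcal/mol): within the allowance; for this one step adding the median widens the miss.

This step is itself among the 180 steps counted.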